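`Fc1cccc([N:1]=[N+:3]=[N-:9])c1.N#CC[CH:8]=[CH2:6]`

Student: What changes in this azide reaction when the cyanomethyl group on the alkene is replaced by a methoxycarbonyl group?

Tutor: Start with what stays the same. Both reactions use the azide `Fc1cccc([N:1]=[N+:3]=[N-:9])c1`, and in both the end atoms N1 and N9 of that azide meet the alkene carbons C6 and C8. The cyanomethyl member is drawn as `Fc1cccc([N:1]=[N+:3]=[N-:9])c1.N#CC[CH:8]=[CH2:6]>>N#CC[C@H:8]1[N:9]=[N:3][N:1](c2cccc(F)c2)[CH2:6]1`. Two bonds form, N1-C6 and N9-C8, and a ring of five atoms closes. C6 is a methylene end in both alkenes.

Now the change. The cyanomethyl alkene is `N#CC[CH:8]=[CH2:6]`, and the methoxycarbonyl alkene is `COC(=O)[CH:8]=[CH2:6]`. The varied group stands on C8, an atom that gains a bond, so the change sits directly on a reacting atom. Two questions are open. How high is the barrier in each member? And what differs at the two transition states?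

Energies need a convention: unless the sentence names something else, read every energy as electronic energy at ωB97M-V/def2-TZVP on geometries from B3LYP-D3(BJ)/def2-SVP in the gas phase and every barrier as measured from the separated molecules. In the calculation, going from the cyanomethyl member to the methoxycarbonyl member lowers the barrier in electronic energy above the separated molecules at ωB97M-V/def2-TZVP//B3LYP-D3(BJ)/def2-SVP in the gas phase by 2.0 kcal/mol, from 18.4 kcal/mol to 16.4 kcal/mol. A second comparison of the barriers stands beside it: the barrier in electronic energy above the separated molecules at B3LYP-D3(BJ)/def2-SVP in the gas phase for the cyanomethyl member, 12.3 kcal/mol, is higher than that for the methoxycarbonyl member, 10.6 kcal/mol.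

Next, look inside each transition state. Charges are IAO charges and bond orders are Wiberg bond orders in the IAO basis, at B3LYP-D3(BJ)/def2-SVP. As for its place on the path, the transition state is early in both members. For the two forming bonds as a pair, the two members are about the same in the mean share of their change in bond order that the two forming bonds have made and the charge on N1, all at the transition state. How evenly do those two bonds grow? The cyanomethyl member shows a synchronicity of 0.97 at the transition state of the cyanomethyl member, and the methoxycarbonyl member shows a synchronicity of 0.92 at the transition state of the methoxycarbonyl member.

The varied group stands on C8. The next place to look is therefore the new bond at that carbon, N9-C8. On the carbon itself, the charge on C8 at the transition state of the cyanomethyl member, -0.14 e, is more positive than that at the transition state of the methoxycarbonyl member, -0.21 e. At its nitrogen partner, the charge on N9 at the transition state of the cyanomethyl member, -0.16 e, is more negative than that at the transition state of the methoxycarbonyl member, -0.13 e.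

Where does the step end? Both members end in a five-membered ring, and for the ester group that ring is `COC(=O)[C@H:8]1[N:9]=[N:3][N:1](c2cccc(F)c2)[CH2:6]1`. Comparing the two rings with their starting molecules, the calculation has it that the reaction energy in electronic energy between the separate, relaxed molecules of the two sides at ωB97M-V/def2-TZVP//B3LYP-D3(BJ)/def2-SVP in the gas phase for the methoxycarbonyl member, -28.6 kcal/mol, is higher than that for the cyanomethyl member, -31.4 kcal/mol.

That leaves the other new bond, N1-C6, and its carbon. At C6, the charge on C6 at the transition state of the cyanomethyl member, -0.25 e, is more negative than that at the transition state of the methoxycarbonyl member, -0.21 e.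

Does the charge on C6 go along with the barrier in this pair?

In this pair the lower barrier in electronic energy above the separated molecules at ωB97M-V/def2-TZVP//B3LYP-D3(BJ)/def2-SVP in the gas phase goes with the less negative charge on C6 at the transition state.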